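What has to happen to the bonds in `C=C[C:7](C)=[C:3]=O.C1[CH:8]=[CH:6]1>>C=C[C@:7]1(C)[C:3](=O)[C@H:8]2C[C@@H:6]12`, and what does this step cost?

The step drawn here, read from left to right, is a [2+2] cycloaddition of a ketene with an alkene to a cyclobutanone.

The bonds to be made are C7-C6 and C3-C8, and each of them joins a carbon of one molecule to a carbon of the other. Two bonds change their order: C7-C3 drops to a single bond, and C8-C6 drops to a single bond. No bond breaks outright, and every atom of both molecules ends up in the one product.

Take the two molecules in turn. The ketene is `C=C[C:7](C)=[C:3]=O`. C3 is its central carbon: it has a double bond to oxygen and a double bond to C7, and it carries nothing else. C7 stands at the other end of that double bond and bears two groups, a methyl group and a vinyl group. The double bond of the vinyl group is drawn the same on both sides of the arrow.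

The partner is `C1[CH:8]=[CH:6]1`, a cyclopropene: a three-membered ring of C8, C6 and one methylene carbon. C8 and C6 are the two doubly bonded carbons of that ring, and each bears one hydrogen. As drawn, the two ends of this double bond carry the same atoms, so the labels are what tell C8 from C6.

The product is `C=C[C@:7]1(C)[C:3](=O)[C@H:8]2C[C@@H:6]12`. What is new in it is a four-membered ring of C7, C3, C8 and C6, which shares the C8-C6 bond with the three-membered ring. C7 now bears four carbon neighbours, C3 is a ketone carbon, and C8 and C6 each keep their hydrogen. The drawing marks C7, C8 and C6 as stereocentres.

In this class two molecules meet at the saddle point; level, geometries and harmonic frequencies: B3LYP-D3(BJ)/def2-SVP; ideal gases, 298.15 K, 1 atm each; barriers count from the separated molecules. Added here are the changes in zero-point energy and thermal enthalpy and the entropy term, which is minus the temperature times the change in entropy. This reaction's barrier: 16.1 kcal/mol in electronic energy, 28.7 kcal/mol in free energy; the correction is +12.6 kcal/mol. By itself the entropy term is +12.4 kcal/mol: two molecules that moved freely are one unit at the saddle point, and that motion is now vibration. Over 86 counted reactions of the class: a median of +14.1 kcal/mol, +12.9 kcal/mol to +14.9 kcal/mol for four in five; here it lies under that range. Adding 14.1 kcal/mol to the electronic barrier of each of these reactions gave the one in free energy to within 1.2 kcal/mol in at least four cases in five: the margin to keep. For this reaction the sum is 30.2 kcal/mol, the computed barrier 28.7 kcal/mol: a gap of 1.5 kcal/mol, outside the margin.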